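To the forecaster, the first thing to weigh in `c1cc(CN(C[C:7]#[CH:8])Cc2cc3ccccc3n2C)ccc1.c1([N:2]=[N+:5]=[N-:3])ccc(OC)cc1>>C(c1ccccc1)N(Cc1n(c2ccccc2c1)C)C[c:7]1[n:2](-c2ccc(cc2)OC)[n:5][n:3][cH:8]1` was the alkyne, which it reasoned carried no strong polarising group. This is a cycloaddition of an azide to a terminal alkyne that gives the 1,5-triazole. In the alkyne, C8 carries the hydrogen and C7 carries a methylene group bound to a tertiary amine nitrogen. That nitrogen also bears a benzyl group and a methylene link to a methylated indole. The azide is bound through N2 to the para-methoxyphenyl ring; N5 is its middle nitrogen and N3 its terminal one. The new bonds are C8-N3 and C7-N2. The product holds a five-membered ring of three nitrogens and two carbons, and the aryl group and the aminomethyl group stand on neighbouring atoms of that ring.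

The forecaster saw the drawings, the changing bonds, the method and what was asked, and no number. The forecaster reasoned that the propargylic amine carbon would withdraw electrons only mildly through the sigma framework. It expected the barrier to be set mainly by the cost of bending the azide and the alkyne. The methoxyphenyl group should make the azide a little more nucleophilic, but the forecaster thought it would do little to ease that cost. The forecaster judged that the aminomethyl group beside the aryl group would add some further cost, and that contact between the two rings might offset part of it. The forecaster expected C8-N3 to be the shorter contact at the transition state, since that bond would join the terminal N3 to the unsubstituted C8. The forecaster expected C7-N2 to be the longer contact, since the aryl group and the aminomethyl substituent would press against each other there.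

Behind geometries and energies stands a neural network potential, OrbMol v2. The potential mimics ωB97M-V with def2-TZVPD. Energies and geometries both include a correction from a small network trained on similar steps at the potential's target DFT level. Gas-phase electronic energy is meant, counted from the partners' complex. For the height of the step, the computation returns an activation barrier of 25.5 kcal/mol; the blind guess of 24.0 kcal/mol for the barrier came out 1.5 kcal/mol too low. The step as a whole has an energy change of -66.4 kcal/mol, between the path's two minima. The closed ring shows C8-N3 at 1.36 Å at the path's end and C7-N2 at 1.35 Å at the path's end. The start is one located arrangement of the partners, in one conformer, which need not be the lowest.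

GFN2-xTB gave charges and Wiberg bond orders. On the alkyne side stands a C8-C7 bond order of 2.56 at the saddle point. The azide side has an N2-N5 bond order of 1.43 and an N5-N3 bond order of 2.05. The new contacts carry a C8-N3 bond order of 0.32 and a C7-N2 bond order of 0.23. Turning to distances, the optimised structure shows C8-N3 measuring 2.06 Å in the transition state; the forecast of 2.05 Å for C8-N3 lay 0.01 Å too short. The other new bond stands with C7-N2 of length 2.20 Å in the transition structure; the guess of 2.26 Å for C7-N2 proved 0.06 Å too long.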